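I start with what is drawn. The reactant is `Nc1cc(N)c(N)[nH]1`, a five-membered ring with one ring nitrogen that carries a hydrogen. With labels it is `N[c:1]1[cH:8][c:4](N)[nH][c:5]1N`. I walk round the ring. C1 carries an amino group. C8 carries only a hydrogen. C4 carries an amino group and is joined to the ring nitrogen. C5 carries an amino group too, and it is also joined to the ring nitrogen. C5 is joined back to C1, and that closes the ring. So three of the four ring carbons bear an amino group, and both neighbours of the ring nitrogen are among them.

Now the product, `N[C:1]1=[CH:8][C:4]2(N)N[C:5]12N`. C4 and C5 are joined to each other there. Both stay joined to the nitrogen. So C4, C5 and the nitrogen make a ring of three atoms. C1, C8, C4 and C5 make a ring of four atoms. The two small rings share one edge, and that edge is the new bond.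

I list the changes. C5-C4 forms. In the product C1 and C8 are drawn with a double bond between them, while C4 and C5 each have four single bonds. No bond breaks. No atom leaves. The hydrogen on nitrogen stays where it is.

That leaves me with questions. How close are C5 and C4 where the stretch of bond change opens? What is the energy at that place? Where along the stretch does the transition state lie? How high is the barrier?

I need conventions before any number. For the energies, barriers are counted from the minimum at the reactant end of the path; unless something else is named they are given in electronic energy, in the gas phase, at B3LYP-D3(BJ)/def2-SVP. For the bonding, the charges are IAO charges and the bond orders are of Wiberg's kind, in the IAO basis.

I go to the reactant end of the stretch and look at the two carbons beside the nitrogen. The calculation gives that at 3% of the stretch of the path in which the bonds change the electronic energy at B3LYP-D3(BJ)/def2-SVP in the gas phase is 76.1 kcal/mol above the minimum at the reactant end of the path, with C5-C4 at 2.17 Å (bond order 0.16).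

Next I keep my eye on the same pair of carbons and move on toward the product end. The thing to watch is the distance across the nitrogen, and the bond order that goes with it. I also want the energy at the place where I stop. The calculation gives that at 50% of the stretch of the path in which the bonds change the electronic energy at B3LYP-D3(BJ)/def2-SVP in the gas phase is 81.0 kcal/mol above the minimum at the reactant end of the path, with C5-C4 at 1.85 Å (bond order 0.49).

Where does the transition state lie? According to the calculation, the transition state lies at 50% of the stretch of the path in which the bonds change. The reacting atoms C4 and C5 form a ring of three atoms there with the bridging nitrogen.

How many stages does the path have? By the calculation, the path runs in one stage.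

Now the height. For this ring closure the calculation gives an 81.0 kcal/mol barrier in electronic energy above the minimum at the reactant end of the path at B3LYP-D3(BJ)/def2-SVP in the gas phase. On the same geometries, the second calculation gives a 78.4 kcal/mol barrier in electronic energy above the minimum at the reactant end of the path at ωB97M-V/def2-TZVP//B3LYP-D3(BJ)/def2-SVP in the gas phase.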